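Here are the bonds to be made and broken, as the drawing sets them out: `COc1ccccc1[N+:3]([CH-:8][C:5](C)=[CH2:6])=[CH2:7]>>COc1ccccc1[N:3]1[CH:8]=[C:5](C)[CH2:6][CH2:7]1`. The step drawn here, read from left to right, is a 1,5-electrocyclisation of a C-vinyl azomethine ylide.

One bond has to be made, C7-C6, and no bond has to be broken outright. On the left of the arrow stands an open-chain molecule with C7 at one end of the chain and C6 at the other, and with N3, C8 and C5 between them. C7 is the methylene end of the carbon-nitrogen double bond at N3, and C6 is the methylene end of the carbon-carbon double bond at C5. This molecule carries two formal charges, plus on N3 and minus on C8. N3 bears a benzene ring with a methoxy group on the ring carbon next to the point of attachment. C5 bears a methyl group.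

With the new bond in place, N3-C7 drops to a single bond. C5-C6 also drops to a single bond. C8-C5 rises to a double bond. On the right of the arrow stands a neutral molecule with a five-membered ring, made up of one nitrogen and four carbons. Its ring double bond starts at the carbon attached to the nitrogen, and the product is an enamine.

The two reaction energies told here are taken between the reactant and the product, each at its lowest located minimum, as the product side's energy less the reactant side's; a single level serves throughout, B3LYP-D3(BJ)/def2-SVP in the gas phase, for geometries and harmonic frequencies too; throughout this class one molecule becomes another; each species counts as an ideal gas at 1 atm, 298.15 K. This step's reaction energy: -44.4 kcal/mol in electronic energy, -41.0 kcal/mol in free energy; the correction is +3.4 kcal/mol. By itself the entropy term is +1.8 kcal/mol: no molecule is gained or lost, so little free motion is traded for vibration or back; the rest of the correction, +1.6 kcal/mol, is zero-point energy and thermal enthalpy. Leaving the class aside and counting all 14,077 computed steps in which one molecule becomes another, none larger than 26 non-hydrogen atoms, the median of the corrections is 0.0 kcal/mol and four in five fall between -1.7 kcal/mol and +2.8 kcal/mol; for a step whose class is not counted, that gives: the electronic reaction energy as it stands, margin 2.8 kcal/mol. +2.7 kcal/mol is the median correction of 124 counted steps of this one class; four in five of them lie from +2.1 kcal/mol to +3.2 kcal/mol; the step told here stands over that range. The reaction energy in free energy of a further step of this class is estimated by its electronic reaction energy plus 2.7 kcal/mol, the margin being 0.6 kcal/mol, that range's farthest reach from its median; the margins told here describe the correction's spread, not the reaction energy's accuracy. Here the rule by the count of molecules leaves -44.4 kcal/mol as it stands, and the calculation gives -41.0 kcal/mol: a gap of 3.4 kcal/mol, outside that rule's margin of 2.8 kcal/mol. By the class's rule the estimate is -44.4 kcal/mol plus 2.7 kcal/mol, or -41.7 kcal/mol: a gap of 0.7 kcal/mol to the computed -41.0 kcal/mol, outside that rule's margin of 0.6 kcal/mol; here the class's rule comes nearer.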